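`FC(F)(F)c1ccc([N:6]=[N+:5]=[N-:4])cc1.CO[C:9]#[C:1]C`

Two bonds have to be made, N6-C1 and N4-C9, and none has to be broken as the structures are drawn. The atoms involved sit in two molecules. In the azide `FC(F)(F)c1ccc([N:6]=[N+:5]=[N-:4])cc1` a chain of three nitrogens runs from N6, which is bonded to a benzene ring, through N5, which carries the formal positive charge, to N4, which carries the formal negative charge and has N5 as its only neighbour. A trifluoromethyl group stands on the benzene ring, para to N6. In the alkyne `CO[C:9]#[C:1]C` the triple bond C1-C9 joins two carbons with one substituent each: C1 bears a methyl group and C9 a methoxy group.

The new bonds tie the two ends of the azide chain to the two alkyne carbons: N6 is joined to C1, and N4 is joined to C9. N5 takes on no new partner and stays between N4 and N6. The drawn product `CO[c:9]1[n:4][n:5][n:6](-c2ccc(C(F)(F)F)cc2)[c:1]1C` holds a five-membered ring of three nitrogens and two carbons. N5-N4 and C1-C9 both remain as bonds, now inside this ring. The benzene ring stays on N6, the methyl group on C1 and the methoxy group on C9, so the three substituents stand on neighbouring ring atoms. None of the bonds within these groups is among those that change.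

As drawn, from left to right, this step is a 1,3-dipolar cycloaddition of an azide to an alkyne.

Where on the path does the transition state lie, and how high is it? Unless something else is named, an energy here is an electronic energy at B3LYP-D3(BJ)/def2-SVP in the gas phase, and a barrier is counted from the complex of the two partners. By bond order is meant the Wiberg bond order in the IAO basis, by charge the IAO charge. The transition state comes at 25% of the stretch of the path in which the bonds change. The climb comes out as a barrier of 22.7 kcal/mol in electronic energy above the complex of the two partners at B3LYP-D3(BJ)/def2-SVP in the gas phase. Beside it the calculation also has a barrier of 28.0 kcal/mol in electronic energy above the complex of the two partners at ωB97M-V/def2-TZVP//B3LYP-D3(BJ)/def2-SVP in the gas phase. Judged by how far the bond changes have come, the transition state is early.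

What do the two links between the molecules look like past the transition state? The distances to read are those of N6-C1, on the side of the nitrogen that bears the benzene ring, and N4-C9, on the side of the carbon that bears the methoxy group. 50% into the stretch of the path in which the bonds change, the electronic energy at B3LYP-D3(BJ)/def2-SVP in the gas phase stands at 11.2 kcal/mol above the complex of the two partners; N6-C1 is 2.11 Å long (bond order 0.51), N4-C9 is 1.75 Å long (0.72).

Do N4-C9 and N6-C1 change together, or one after the other? Along the path the bonds change in one stage. N4-C9 is half changed at 46% of the stretch of the path in which the bonds change, and N6-C1 is half changed at 56% of that stretch.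

How do these two links stand where the stretch closes? The atoms to look at are again N4 and C9 on one side, N6 and C1 on the other, with N5 between the two nitrogens.

100% into the stretch of the path in which the bonds change, the electronic energy at B3LYP-D3(BJ)/def2-SVP in the gas phase stands at 51.1 kcal/mol below the complex of the two partners; N6-C1 is 1.47 Å long (bond order 1.13), N4-C9 is 1.37 Å long (1.26). At 100% of that stretch the path is not yet at its end: the energy there lies 20.1 kcal/mol above the minimum at the product end of the path. The step has a -71.2 kcal/mol reaction energy in electronic energy between the minima at the two ends of the path at B3LYP-D3(BJ)/def2-SVP in the gas phase.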